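`C[S@:4](=[O:6])[S:8][CH:9](c1ccncc1)c1ccncc1>>C[S:4][OH:6].c1cc([C:9](c2ccncc2)=[S:8])ccn1`

`COC(=O)C[CH:9](CC(=O)OC)[S:8][S@@:4](C)=[O:6]>>COC(=O)C[C:9](CC(=O)OC)=[S:8].C[S:4][OH:6]`

The two reactions drawn here belong to one class: read from left to right, each is a syn elimination of a thiosulfinate over five centres, giving a thiocarbonyl compound and a sulfenic acid.

What stays the same in both reactions is the working end of the molecule: a methyl group on S4, O6 double-bonded to S4, S4 joined to S8, S8 joined to C9, and one hydrogen, H9, on C9. The atoms taking part are H9, O6, S4, S8 and C9, and at the transition state they form a ring of five atoms. One new bond forms, H9-O6. Two bonds break in the same step, H9-C9 and S8-S4. C9-S8 rises to a double bond and S4-O6 drops to a single bond.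

What differs is the pair of groups on C9. In the 4-pyridyl member, C9 carries two 4-pyridyl rings, each a six-membered ring with one nitrogen, bonded to C9 through the ring carbon opposite that nitrogen. In the (methoxycarbonyl)methyl member, C9 carries two (methoxycarbonyl)methyl groups, each a methylene bonded to C9 and to an ester carbonyl bearing a methoxy group. Either way the changed group sits directly on C9, a reacting atom that loses a bond.

Each reaction gives two products. One is the same in both: the sulfenic acid, with the methyl group on S4, S4 bonded to O6, and O6 bonded to the former H9. The other is the thiocarbonyl compound, with S8 double-bonded to C9: it keeps the two 4-pyridyl rings in the 4-pyridyl member and the two ester arms in the (methoxycarbonyl)methyl member.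

All barriers here come from one level, B3LYP-D3(BJ)/def2-SVP, in the gas phase; the two barriers have the same kind of zero: the reactant at its lowest located minimum; both kinds of energy are computed on one set of geometries, optimised at B3LYP-D3(BJ)/def2-SVP, with the harmonic frequencies from there; two barriers that lie 1.0 kcal/mol or less apart count as too close to call; 298.15 K and 1 atm, ideal gas, are the conditions of the free energies.

In electronic energy the calculation gives 12.7 kcal/mol for the 4-pyridyl member and 16.4 kcal/mol for the (methoxycarbonyl)methyl member; between the two lies a gap of 3.7 kcal/mol, the 4-pyridyl member being the lower.

In free energy the barrier is 8.7 kcal/mol for the 4-pyridyl member and 13.7 kcal/mol for the (methoxycarbonyl)methyl member; between the two lies a gap of 5.0 kcal/mol, the 4-pyridyl member being the lower.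

Going from electronic energy to free energy, the barrier of the 4-pyridyl member moves by -4.0 kcal/mol, that of the (methoxycarbonyl)methyl member by -2.7 kcal/mol: the gap (the (methoxycarbonyl)methyl member's barrier less the 4-pyridyl member's) goes from +3.7 kcal/mol to +5.0 kcal/mol and so moves by 1.3 kcal/mol.

Over 64 counted pairs, made of 51 reactions of this class, by size, the median move is 3.3 kcal/mol for a barrier and 0.4 kcal/mol for a gap, and eight gaps of ten move by 0.7 kcal/mol or less; of the 32 pairs whose gap is called in electronic energy, the order in free energy is the same in 23, the reverse in none and too close to call in 9; the count takes in this pair too.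

As for a further pair of this class, the gap in free energy is estimated as the gap in electronic energy, plus or minus 0.7 kcal/mol in eight cases of ten; against a gap's 0.4 kcal/mol, a barrier's own median move is 3.3 kcal/mol: twice as much or more; the 0.7 kcal/mol comes from the spread of the gaps' moves and says nothing of the error of the harmonic treatment.

With 1.3 kcal/mol, the move of this pair's gap lies beyond the allowance of 0.7 kcal/mol; the 4-pyridyl member has the lower barrier in electronic energy and in free energy alike: the order holds.

How often such an estimate holds was counted on some computed cases of the class; for further cases it may hold less often.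

The def2-SVP basis is too small for the bonds of oxidised sulfur. Outside that comparison, on the same geometries, the more reliable ωB97M-V/def2-TZVP gives electronic barriers of 23.2 kcal/mol for the 4-pyridyl member and 26.5 kcal/mol for the (methoxycarbonyl)methyl member.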